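In `N#CC[N:1]=[N+:2]=[N-:3].Fc1ccc(C[C:4]#[CH:7])cc1>>N#CC[n:1]1[n:2][n:3][cH:7][c:4]1Cc1ccc(F)cc1`, the bonds that have to be made are N1-C4 and N3-C7. No bond has to break outright: N1, N2 and N3 remain a connected chain in the product, and C4 stays bonded to C7. N1 carries the cyanomethyl group, C4 carries the fluorobenzyl group and C7 carries its hydrogen. The new bonds close a five-membered ring of N1, N2, N3, C7 and C4. The step drawn here, read from left to right, is a 1,3-dipolar cycloaddition of an azide to an alkyne.

The saddle point and the minima on both sides were optimised at B3LYP-D3(BJ)/def2-SVP, and every other level named here is a single point on those geometries. At the saddle point the reacting atoms form a ring of five atoms. How high is that saddle point above the separated molecules, and how far does the number differ from level to level? How far does the reaction energy differ between the same levels? The level is B3LYP-D3(BJ)/def2-SVP in the gas phase, the energies are given in electronic energy and a barrier is counted from the separated molecules, unless something else is named.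

The level of the optimisation itself yields a 9.2 kcal/mol barrier at B3LYP-D3(BJ)/def2-SVP in the gas phase, in electronic energy, above the separated molecules. Among the single points, three share one basis set and two share another. The first of the group of three returns a 17.3 kcal/mol barrier at B3LYP/6-31G(d)//B3LYP-D3(BJ)/def2-SVP in the gas phase, in electronic energy, above the separated molecules. The second returns a 7.7 kcal/mol barrier at B3LYP-D3(BJ)/6-31G(d)//B3LYP-D3(BJ)/def2-SVP in the gas phase, in electronic energy, above the separated molecules. The third returns a 13.6 kcal/mol barrier at M06-2X/6-31G(d)//B3LYP-D3(BJ)/def2-SVP in the gas phase, in electronic energy, above the separated molecules. In the other basis set, the calculation arrives at an 18.1 kcal/mol barrier at ωB97X-D/def2-TZVP//B3LYP-D3(BJ)/def2-SVP in the gas phase, in electronic energy, above the separated molecules. The remaining level gives a 16.1 kcal/mol barrier at ωB97M-V/def2-TZVP//B3LYP-D3(BJ)/def2-SVP in the gas phase, in electronic energy, above the separated molecules.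

Now the reaction energies, in the same sequence of levels. The level of the optimisation yields a reaction energy of -78.4 kcal/mol at B3LYP-D3(BJ)/def2-SVP in the gas phase, in electronic energy, between the separate, relaxed molecules of the two sides. The group of three opens with a reaction energy of -70.9 kcal/mol at B3LYP/6-31G(d)//B3LYP-D3(BJ)/def2-SVP in the gas phase, in electronic energy, between the separate, relaxed molecules of the two sides. Its second member returns a reaction energy of -80.1 kcal/mol at B3LYP-D3(BJ)/6-31G(d)//B3LYP-D3(BJ)/def2-SVP in the gas phase, in electronic energy, between the separate, relaxed molecules of the two sides. Its third member returns a reaction energy of -83.1 kcal/mol at M06-2X/6-31G(d)//B3LYP-D3(BJ)/def2-SVP in the gas phase, in electronic energy, between the separate, relaxed molecules of the two sides. The other basis set brings a reaction energy of -76.6 kcal/mol at ωB97X-D/def2-TZVP//B3LYP-D3(BJ)/def2-SVP in the gas phase, in electronic energy, between the separate, relaxed molecules of the two sides. The remaining level closes the series with a reaction energy of -77.2 kcal/mol at ωB97M-V/def2-TZVP//B3LYP-D3(BJ)/def2-SVP in the gas phase, in electronic energy, between the separate, relaxed molecules of the two sides.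

What is left is the size of each departure in the barrier from the level of the optimisation. In the group of three, set against B3LYP-D3(BJ)/def2-SVP, B3LYP/6-31G(d)//B3LYP-D3(BJ)/def2-SVP raises the barrier, counted from the separated molecules, by 8.1 kcal/mol; both barriers are in electronic energy in the gas phase. Next in that group, set against B3LYP-D3(BJ)/def2-SVP, B3LYP-D3(BJ)/6-31G(d)//B3LYP-D3(BJ)/def2-SVP lowers the barrier, counted from the separated molecules, by 1.5 kcal/mol; both barriers are in electronic energy in the gas phase. For its third member, set against B3LYP-D3(BJ)/def2-SVP, M06-2X/6-31G(d)//B3LYP-D3(BJ)/def2-SVP raises the barrier, counted from the separated molecules, by 4.4 kcal/mol; both barriers are in electronic energy in the gas phase. Turning to the other basis set, set against B3LYP-D3(BJ)/def2-SVP, ωB97X-D/def2-TZVP//B3LYP-D3(BJ)/def2-SVP raises the barrier, counted from the separated molecules, by 8.9 kcal/mol; both barriers are in electronic energy in the gas phase. For the remaining level, set against B3LYP-D3(BJ)/def2-SVP, ωB97M-V/def2-TZVP//B3LYP-D3(BJ)/def2-SVP raises the barrier, counted from the separated molecules, by 6.9 kcal/mol; both barriers are in electronic energy in the gas phase.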